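Let us put the two structures on the board, `[CH:5]#[C:4][C:6](C)(O)[C:2](C)=O` on the left and `CC(=O)C=C=C(C)O` on the right, and begin with the first thought of somebody who has only these drawings. The forecaster pictured the acetyl group wandering across the alkyne, from the carbon that bears the hydroxyl group to the terminal carbon. The forecaster reasoned that such a shift of a carbon group over three atoms would have no cheap route. It reasoned that the migrating carbon would have to hang between its old and its new partner in a bridged arrangement. The forecaster thought the carbonyl oxygen could help by taking up some charge or spin, and it thought the hydroxyl group could support the growing allene end. Even so, the forecaster argued that giving up a carbon-carbon single bond while bending a linear alkyne should be costly, and its guessed barrier was set accordingly. The forecaster assumed that the driving force would not count for much. From that, and from the symmetric look of the bridge, the forecaster concluded that the transition state should be central. The two partial bonds were expected to be alike in length, and the forming one was expected to be the shorter of the pair.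

Now we read the drawings ourselves. C2 is the carbonyl carbon of the acetyl group, C6 carries the methyl and the hydroxyl group, C4 and C5 are the alkyne carbons. C6-C2 breaks and C2-C5 forms. The reacting atoms C2, C6, C4 and C5 close a ring of four atoms at the saddle point.

What does the geometry look like there? We start from C6-C2 measuring 1.57 Å at the reactant end of the path, the bond that has to go. In the optimised saddle point we find C2-C5 measuring 2.07 Å at the transition state. On this new bond, the forecast of 2.05 Å for C2-C5 is 0.02 Å shorter than the calculated value and counts as a hit. Next to it stands C6-C2 measuring 2.10 Å. For the old bond, the forecast of 2.12 Å for C6-C2 is 0.02 Å longer than the calculated value and counts as a hit. The structure has a single imaginary frequency of 637i cm-1, and C2-C5 makes up 61% of the stretching of the two forming and breaking bonds in the imaginary mode.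

How far have the bonds come? A word on conventions before we write anything down: the bond orders are of Wiberg's kind, in the IAO basis and the charges are IAO charges, at B3LYP-D3(BJ)/def2-SVP. The analysis gives C2-C5 with a bond order of 0.36 at the transition state and C6-C2 with a bond order of 0.33. In terms of progress, C2-C5 has covered 34% of the way to its product bond order, while C6-C2 has covered 65% of the way to its product bond order. On average the two forming and breaking bonds stand at 49% of their change in bond order. That brings us to where the saddle point lies on the path: the blind forecast that the transition state would be central holds: the saddle point is central.

What remains is the height of the climb. Here the convention for energies: the level is ωB97M-V/def2-TZVP//B3LYP-D3(BJ)/def2-SVP in the gas phase and the energies are given in electronic energy, unless something else is named; a barrier is counted from the minimum at the reactant end of the path. The two ends of the path are connected by a reaction energy of -8.5 kcal/mol in electronic energy between the minima at the two ends of the path at ωB97M-V/def2-TZVP//B3LYP-D3(BJ)/def2-SVP in the gas phase. Between them the calculation places a 57.5 kcal/mol barrier in electronic energy above the minimum at the reactant end of the path at ωB97M-V/def2-TZVP//B3LYP-D3(BJ)/def2-SVP in the gas phase. The blind forecast of 48.0 kcal/mol for the barrier in electronic energy above the minimum at the reactant end of the path at ωB97M-V/def2-TZVP//B3LYP-D3(BJ)/def2-SVP in the gas phase lies 9.5 kcal/mol under the calculated value.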